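`[CH2:3]=[NH+:6][CH2-:1].C/[CH:2]=[CH:5]\CC#N`

The ring in which the bonds change has five atoms: C1, N6 and C3 from one partner, C2 and C5 from the other. The reaction as drawn is `[CH2:3]=[NH+:6][CH2-:1].C/[CH:2]=[CH:5]\CC#N>>C[C@@H:2]1[CH2:3][NH:6][CH2:1][C@@H:5]1CC#N`. As drawn, from left to right, this step is a 1,3-dipolar cycloaddition of an azomethine ylide to an alkene. In `[CH2:3]=[NH+:6][CH2-:1]` the chain of three heavy atoms runs C3, N6, C1: C3 is double-bonded to N6, N6 bears a formal positive charge and a hydrogen, and C1, joined to N6 by a single bond, bears a formal negative charge. In `C/[CH:2]=[CH:5]\CC#N` C2 and C5 share the double bond; C2 carries a methyl group, and C5 carries a methylene group that bears the cyano group. Read off the drawings, two bonds form, C3-C2 and C1-C5, and these close the ring of the product `C[C@@H:2]1[CH2:3][NH:6][CH2:1][C@@H:5]1CC#N`, in which the sequence around the ring is N6, C1, C5, C2, C3. C3-N6 drops to a single bond, and C2-C5 drops to a single bond. The formal charges on N6 and C1 are gone in the product, where N6 is a secondary amine nitrogen bearing one hydrogen. The methyl group on C2 and the methylene group on C5 stand outside the ring, and C2 and C5 become stereocentres. The transition state on this path is the endo one, with methyl as the reference group.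

Energies and bond orders now enter. What follows is electronic energy at B3LYP-D3(BJ)/def2-SVP in the gas phase, with each barrier counted from the complex of the two partners, wherever nothing else is named. By bond order is meant the Wiberg bond order in the IAO basis, by charge the IAO charge. Along the path, the atom pairs to look at are C3 with C2 and C1 with C5. 2% into the stretch of the path in which the bonds change, the electronic energy at B3LYP-D3(BJ)/def2-SVP in the gas phase stands at 0.8 kcal/mol above the complex of the two partners; C3-C2 is 2.82 Å long (bond order 0.08), C1-C5 is 2.87 Å long (0.08). Where does the transition state lie? The transition state comes at 33% of the stretch of the path in which the bonds change. What are the lengths and bond orders of C3-C2 and C1-C5 there? 33% into the stretch of the path in which the bonds change, the electronic energy at B3LYP-D3(BJ)/def2-SVP in the gas phase stands at 3.0 kcal/mol above the complex of the two partners; C3-C2 is 2.43 Å long (bond order 0.27), C1-C5 is 2.53 Å long (0.24). How high is this saddle point? The calculation puts it at a barrier of 3.0 kcal/mol in electronic energy above the complex of the two partners at B3LYP-D3(BJ)/def2-SVP in the gas phase. Beside it stands a barrier of 4.2 kcal/mol in electronic energy above the complex of the two partners at ωB97M-V/def2-TZVP//B3LYP-D3(BJ)/def2-SVP in the gas phase. How far have the two forming bonds come at the transition state? Early or late is judged here by the bond orders: on average the two forming bonds have come 24% of their way at the transition state (early under 40%, late over 60%), which makes it early; the place on the way, in per cent of the stretch, is a second measure. The path has a single stage. Then C3, C2, C1 and C5 are the atoms to look at again. 99% into the stretch of the path in which the bonds change, the electronic energy at B3LYP-D3(BJ)/def2-SVP in the gas phase stands at 48.7 kcal/mol below the complex of the two partners; C3-C2 is 1.64 Å long (bond order 0.94), C1-C5 is 1.73 Å long (0.92). At 99% of that stretch the path is not yet at its end: the energy there lies 9.3 kcal/mol above the minimum at the product end of the path. The calculation gives a reaction energy that comes to -58.0 kcal/mol in electronic energy between the minima at the two ends of the path at B3LYP-D3(BJ)/def2-SVP in the gas phase. On the same geometries the more reliable ωB97M-V/def2-TZVP puts this step's reaction energy about 6 kcal/mol lower than B3LYP-D3(BJ)/def2-SVP does, which would make it about -64 kcal/mol.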